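The question: for the step `CC(=O)OC[C:3]1=[CH:2][C@H:1]([SiH3:6])[CH:7]=[CH:8]1>>CC(=O)OC[C:3]1=[CH:8][C@@H:7]([SiH3:6])[CH:1]=[CH:2]1`, how high is the barrier, and how far does that number differ from one level of theory to the next?

The answer starts from the structures. On the left, the ring holds five carbon atoms, running C1, C2, C3, C8 and C7 around the ring. The silyl group sits on C1, together with one hydrogen, and the ring neighbours of C1 are C2 and C7. C3 carries the side chain, a methylene group joined to the oxygen of an acetate ester. The double bonds drawn on the left are C3-C2 and C7-C8. On the right, the silyl group sits on C7, and the side chain sits on C3 as before. Reading the two sides against each other, Si6-C1 breaks and Si6-C7 forms. C1-C2 rises to a double bond, C8-C3 rises to a double bond, C7-C8 drops to a single bond, and C3-C2 drops to a single bond.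

As drawn, from left to right, this step is a [1,5]-sigmatropic shift of a silyl group around a cyclopentadiene ring.

Three things remain open. How high does the saddle point lie above the reactant? What reaction energy separates the two sides? How far do these numbers differ between levels?

The saddle point and the minima on both sides were optimised at B3LYP-D3(BJ)/def2-SVP, and each other level here is a single point on those geometries. The level is B3LYP-D3(BJ)/def2-SVP in the gas phase and the energies are given in electronic energy, unless something else is named; a barrier is counted from the reactant at its lowest located minimum. For this step, the calculation gives a barrier in electronic energy above the reactant at its lowest located minimum at B3LYP-D3(BJ)/def2-SVP in the gas phase that comes to 13.9 kcal/mol. Between its two sides stands a 0.0 kcal/mol reaction energy in electronic energy between the separate, relaxed molecules of the two sides at B3LYP-D3(BJ)/def2-SVP in the gas phase.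

With the basis set alone changed, the saddle point stands at a barrier in electronic energy above the reactant at its lowest located minimum at B3LYP-D3(BJ)/6-31G(d)//B3LYP-D3(BJ)/def2-SVP in the gas phase that comes to 13.9 kcal/mol. The two sides are separated by a 0.0 kcal/mol reaction energy in electronic energy between the separate, relaxed molecules of the two sides at B3LYP-D3(BJ)/6-31G(d)//B3LYP-D3(BJ)/def2-SVP in the gas phase. In electronic energy in the gas phase, the change from B3LYP-D3(BJ)/def2-SVP to B3LYP-D3(BJ)/6-31G(d)//B3LYP-D3(BJ)/def2-SVP moves the barrier, counted from the reactant at its lowest located minimum, by 0.0 kcal/mol, which counts as about the same.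

With another functional and another basis set, the silyl shift comes out with a barrier in electronic energy above the reactant at its lowest located minimum at PBE0-D3(BJ)/def2-TZVP//B3LYP-D3(BJ)/def2-SVP in the gas phase that comes to 11.0 kcal/mol. The two sides stand apart by a 0.0 kcal/mol reaction energy in electronic energy between the separate, relaxed molecules of the two sides at PBE0-D3(BJ)/def2-TZVP//B3LYP-D3(BJ)/def2-SVP in the gas phase. In electronic energy in the gas phase, the change from B3LYP-D3(BJ)/def2-SVP to PBE0-D3(BJ)/def2-TZVP//B3LYP-D3(BJ)/def2-SVP lowers the barrier, counted from the reactant at its lowest located minimum, by 2.9 kcal/mol.

With that same basis set and one further functional, the saddle point of the step comes out with a barrier in electronic energy above the reactant at its lowest located minimum at ωB97M-V/def2-TZVP//B3LYP-D3(BJ)/def2-SVP in the gas phase that comes to 12.4 kcal/mol. The two sides come out with a 0.0 kcal/mol reaction energy in electronic energy between the separate, relaxed molecules of the two sides at ωB97M-V/def2-TZVP//B3LYP-D3(BJ)/def2-SVP in the gas phase. In electronic energy in the gas phase, the change from B3LYP-D3(BJ)/def2-SVP to ωB97M-V/def2-TZVP//B3LYP-D3(BJ)/def2-SVP lowers the barrier, counted from the reactant at its lowest located minimum, by 1.4 kcal/mol.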